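`C[C:3]#[N+:1][C-:8](c1ccc(Cl)cc1)[CH:2]=[C:5](C)[CH3:10]>>C/[CH:3]=[N:1]/[C:8](c1ccc(Cl)cc1)=[CH:2]\[C:5](C)=[CH2:10]`

`C[C:3]#[N+:1][C-:8](c1c(F)c(F)c(F)c(F)c1F)[CH:2]=[C:5](C)[CH3:10]>>C/[CH:3]=[N:1]/[C:8](c1c(F)c(F)c(F)c(F)c1F)=[CH:2]\[C:5](C)=[CH2:10]`

Read from left to right, both reactions drawn here are of one class: each is a [1,6] shift of hydrogen from a methyl group, cis to the dipole on the far carbon of the vinyl group, to the nitrile carbon of a C-vinyl nitrile ylide, giving a 2-azatriene.

One change separates the two: the 4-chlorophenyl member has a 4-chlorophenyl group on C8, and the pentafluorophenyl member has a pentafluorophenyl group on that same atom. The rest of the two drawings is identical. Each reactant is an open chain. C3 carries a methyl group and a triple bond to N1, N1 has the positive formal charge, and C8 has the negative one. C8 also bears the vinyl unit, with C2 double-bonded to C5, and C5 has two methyl groups. One of those methyl carbons is C10, and H10 is one of its hydrogens.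

Same bond changes in both members: H10-C3 forms and H10-C10 breaks. Along the chain, as drawn, C10-C5 rises to a double bond, C5-C2 drops to a single bond, and C2-C8 rises to a double bond. The triple bond at C3 is drawn double in the product.

Where the changed group sits: on C8, an atom in neither the bond that forms nor the bond that breaks. N1 stands between C8 and C3, the atom taking up H10. C2 and C5 stand between C8 and C10, the atom giving up H10.

Each product is a neutral open chain with no formal charges. C3 holds the former H10 and its methyl group, C10 is a methylene end, and the aryl group stays on C8.

Both levels use one set of geometries, optimised at B3LYP-D3(BJ)/def2-SVP; all barriers here are electronic energies in the gas phase; both members' barriers are counted from the reactant at its lowest located minimum; two barriers that lie 1.0 kcal/mol or less apart count as too close to call.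

For the 4-chlorophenyl member the barrier at B3LYP-D3(BJ)/def2-SVP is 10.7 kcal/mol, for the pentafluorophenyl member it is 12.2 kcal/mol; the gap is 1.5 kcal/mol, and the lower barrier is the 4-chlorophenyl member's.

The barriers at ωB97M-V/def2-TZVP are 14.2 kcal/mol for the 4-chlorophenyl member and 15.2 kcal/mol for the pentafluorophenyl member; the gap, 1.0 kcal/mol, is too close to call.

With the change of level the 4-chlorophenyl member's barrier moves by +3.5 kcal/mol and the pentafluorophenyl member's by +3.0 kcal/mol; the gap between the two, counted as the pentafluorophenyl member's barrier less the 4-chlorophenyl member's, changes from +1.5 kcal/mol to +1.0 kcal/mol, by 0.5 kcal/mol.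

Taking the counted pairs of the class together, 123 pairs of 113 reactions, the sizes of the moves have these medians: 2.9 kcal/mol for a barrier, 0.4 kcal/mol for a gap; for eight of ten gaps the move is 0.7 kcal/mol or less; where the gap is called at B3LYP-D3(BJ)/def2-SVP, in 40 pairs, the order holds at ωB97M-V/def2-TZVP in 31, turns in none and is too close to call in 9; this pair is among those counted.

Should a further pair of this class come up, the gap at ωB97M-V/def2-TZVP is estimated as the gap at B3LYP-D3(BJ)/def2-SVP, plus or minus 0.7 kcal/mol in eight cases of ten; a single barrier is another matter: its median move, 2.9 kcal/mol, is at least twice the gap's, 0.4 kcal/mol; these numbers leave aside how near either level comes to the truth.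

Here the gap moves by 0.5 kcal/mol, which is within the allowance of 0.7 kcal/mol; the order of the two is called at B3LYP-D3(BJ)/def2-SVP and too close to call at ωB97M-V/def2-TZVP.

How often such an estimate holds was counted on some computed cases of the class; for further cases it may hold less often.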